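Have a look at this one with me: `c1(cc(ccc1)F)-c1[n:2][c:1]([C@@H:3]2[N:8]([CH2:5]CCC2)[C:4](=[O:6])[c:7]2cc(F)ccc2)on1`. The neural network potential OrbMol v2 yielded both geometries and energies. Start at the far fluorophenyl ring. It hangs on an oxadiazole, and at the other side of that ring sits carbon C1, between the ring oxygen and N2. C1 carries C3, the stereocentre of a piperidine. From C3 the piperidine runs round through its methylene carbons to C5, and both C3 and C5 are bonded to the ring nitrogen N8. N8 in turn carries the carbonyl carbon C4, which holds O6 and, through C7, the other fluorophenyl ring. That is where our motion sits. The step is a rotation around the bond from carbon to nitrogen of a tertiary amide. The arms on N8 differ: C3 carries the oxadiazole, while C5 carries only hydrogens.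

The drawing leaves these open. Which arm of N8 faces O6 at each end of the turn? What happens to C4-N8 on the way over, and what does N8 do at the top? Do the fluorophenyl ring and the oxadiazole stay put? What does the crossing cost?

Take the ends of the turn. C3 and C5 trade places: C3 is on the side of O6 in the form it leaves, C5 in the form it reaches. In the form it leaves the torsion O6-C4-N8-C5 is about 160°, at the saddle point 64°, in the form it reaches about 0°. At the saddle point the torsion O6-C4-N8-C3 comes to -66°; it is about -5° in the form it leaves and about -155° in the form it reaches. At the saddle point C3 and C5 straddle the carbonyl plane and lean toward O6.

Now the bond itself. C4-N8 measures 1.44 Å at the saddle, against 1.37 Å in the form it leaves and 1.38 Å in the form it reaches. At the saddle point the angle sum at N8 comes to about 340°; it is 358° in the form it leaves and 355° in the form it reaches. In the form it leaves C4-O6 is 1.22 Å, at the transition state 1.21 Å, in the form it reaches 1.22 Å.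

Then the neighbours. The group joined through C4-C7 turns as well. C4-C7 is 1.50 Å in the form it leaves, 1.49 Å at the transition state and 1.50 Å in the form it reaches. The group joined through C3-C1 turns as well. The torsion angle N8-C3-C1-N2 moves from about 160° in the form it leaves to -119° in the transition state and to about -110° in the form it reaches.

Now the energies. Gas-phase electronic energy is meant, counted from the starting minimum. The path crosses a saddle point 13.4 kcal/mol above the start. The path was followed from a single initial conformer. The end lies 2.2 kcal/mol above the start. OrbMol v2 imitates ωB97M-V with def2-TZVPD. The same crossing costs 11.2 kcal/mol for the reverse step. Only one of the two paths over the top was followed.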